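At the reactant end of the path stand the two partners, the alkyne `FC(F)(F)OC[C:7]#[CH:3]` and the borane `C[BH:8]C`, and the step as drawn is `FC(F)(F)OC[C:7]#[CH:3].C[BH:8]C>>C[B:8](C)[C:7](COC(F)(F)F)=[CH2:3]`. As drawn, from left to right, this step is a hydroboration of an alkyne by a free monomeric borane, boron and hydrogen adding to one side over four centres. In the alkyne, C3 is the terminal carbon and carries one hydrogen, and C7 is the inner carbon of the triple bond, joined to a methylene group whose oxygen bears the trifluoromethyl group. In the borane, B8 carries two methyl groups and H8. Two bonds form, C7-B8 and C3-H8, and one breaks, B8-H8. Boron goes to the inner carbon C7 and the hydrogen H8 goes to the terminal carbon C3. The product `[CH2:3]=[C:7](COC(F)(F)F)[B:8](C)C` has a double bond between C7 and C3 where the alkyne has a triple one. In it, C7 carries boron and the methylene group, and C3 carries two hydrogens. What the drawing leaves open is the course of these changes along the path: where the transition state stands, how high it stands, and how the three bonds change relative to one another.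

For the numbers along the path, unless the sentence names something else, read every energy as electronic energy at B3LYP-D3(BJ)/def2-SVP in the gas phase and every barrier as measured from the complex of the two partners. Likewise, the bond orders are of Wiberg's kind, in the IAO basis. The atoms to look at are the pair C7 and B8, which must join, and the pair C3 and H8, which must join while H8 parts from B8. In the calculation, the point at 2% of the stretch of the path in which the bonds change has an electronic energy at B3LYP-D3(BJ)/def2-SVP in the gas phase of 3.6 kcal/mol above the complex of the two partners, with 2.36 Å for C7-B8 (bond order 0.16), 2.39 Å for C3-H8 (0.01), 1.22 Å for B8-H8 (0.94).

Where does the transition state lie along the stretch in which the bonds change? 35% of the stretch of the path in which the bonds change lies before the transition state. How high is the transition state above the complex? The climb comes out as a 5.9 kcal/mol barrier above the complex of the two partners, in electronic energy at B3LYP-D3(BJ)/def2-SVP in the gas phase, beside a 5.4 kcal/mol barrier above the complex of the two partners, in electronic energy at ωB97M-V/def2-TZVP//B3LYP-D3(BJ)/def2-SVP in the gas phase. And how far have the three bonds come by then, as a group? The three forming and breaking bonds have made 22% of their change in bond order at the transition state, on average: by that measure (under 40% early, over 60% late) it is early; where it lies on the way, in per cent of the stretch, is another measure. Which bond stands furthest along at that point? At the transition state, C7-B8 is further along than C3-H8, and at the transition state, C7-B8 is further along than B8-H8.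

Do the bonds change together or one after the other? Along the path C7-B8 changes before C3-H8. Along the path the bonds change in one stage. Where does each of the three bonds reach the middle of its change? C7-B8 is half changed at 42% of the stretch of the path in which the bonds change, B8-H8 is half changed at 55% of that stretch, and C3-H8 is half changed at 58% of that stretch.

Then the bond to look at is C3-H8, the one that carries H8 onto the terminal carbon. Computed along the path, the point at 74% of the stretch of the path in which the bonds change has an electronic energy at B3LYP-D3(BJ)/def2-SVP in the gas phase of 14.4 kcal/mol below the complex of the two partners, with 1.56 Å for C7-B8 (bond order 0.86), 1.14 Å for C3-H8 (0.78), 1.71 Å for B8-H8 (0.15). The point at 74% of that stretch is not the path's end: its energy stands 36.4 kcal/mol above the minimum at the product end of the path. The step has a -50.8 kcal/mol reaction energy between the minima at the two ends of the path, in electronic energy at B3LYP-D3(BJ)/def2-SVP in the gas phase.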